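The reactant `FC(F)[C@@H:4]([CH2:2][CH:8]=[CH2:7])[CH:5]=[CH2:6]` is an open chain built around one branching carbon. C4 carries three carbon groups: a difluoromethyl group, a vinyl group made of C5 and C6, and an allyl group in which the methylene C2 leads on to C8 and the terminal C7. Each of the two alkene ends, C6 and C7, is an unsubstituted methylene. The fluorines sit one carbon away from the reacting atoms and take no part in any bond that changes.

Which bonds must change to reach `FC(F)/[CH:4]=[CH:5]/[CH2:6][CH2:7][CH:8]=[CH2:2]`? C7-C6 forms and C2-C4 breaks. In the drawn structures C4-C5 rises to a double bond and so does C8-C2. C5-C6 drops to a single bond, and C7-C8 does likewise. The six labelled carbons close a ring of six atoms at the transition state, and the path studied here is the one with the boat shape.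

What would one expect from the structures alone? The forecaster reasoned that this is a sigmatropic shift of a diene in which the difluoromethyl group would change little. It reasoned that the substituent would not push the rearrangement toward a path with an intermediate, so the path should run in a single stage. The forecaster expected the two sigma bonds to change together. The forecaster thought that reactant and product should differ only mildly in energy, so the transition state should lie near the middle of the path. The forecaster argued that the boat shape should cost extra energy relative to the chair, and it guessed its barrier on those grounds.

Two conventions come before any number. For the energies, energies are given in electronic energy at B3LYP-D3(BJ)/def2-SVP in the gas phase, unless something else is named, and a barrier is counted from the minimum at the reactant end of the path. For the bonds, by bond order is meant the Wiberg bond order in the IAO basis.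

How do the two sigma bonds stand where the energy tops out? The thing to look at is the pair of distances across the ring: at 50% of the stretch of the path in which the bonds change the electronic energy at B3LYP-D3(BJ)/def2-SVP in the gas phase is 39.0 kcal/mol above the minimum at the reactant end of the path, with C7-C6 at 2.26 Å (bond order 0.36), C2-C4 at 2.23 Å (0.39).

Where on the path is the saddle point? In the calculation, the transition state lies at 51% of the stretch of the path in which the bonds change. On its position, the blind forecast that the transition state would be central holds: judged by how far the bond changes have come, the transition state is central.

How high is the climb? The path itself shows a barrier in electronic energy above the minimum at the reactant end of the path at B3LYP-D3(BJ)/def2-SVP in the gas phase that comes to 39.0 kcal/mol. A single-point energy on the same geometry yields a barrier in electronic energy above the minimum at the reactant end of the path at ωB97M-V/def2-TZVP//B3LYP-D3(BJ)/def2-SVP in the gas phase that comes to 46.5 kcal/mol. The blind forecast of 40.0 kcal/mol for the barrier in electronic energy above the minimum at the reactant end of the path at B3LYP-D3(BJ)/def2-SVP in the gas phase lies 1.0 kcal/mol over the calculated value and counts as a hit.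

What does the molecule look like on the product side of the top? The same two bonds are the ones to watch: at 76% of the stretch of the path in which the bonds change the electronic energy at B3LYP-D3(BJ)/def2-SVP in the gas phase is 31.2 kcal/mol above the minimum at the reactant end of the path, with C7-C6 at 1.95 Å (bond order 0.73), C2-C4 at 2.47 Å (0.11).

Is there any second stage on the way? As to the form of the profile, the blind forecast that the path would run in one stage holds: the path has a single stage.

Does one sigma bond change ahead of the other? The computed midpoints are these: C2-C4 is half changed at 43% of the stretch of the path in which the bonds change, and C7-C6 is half changed at 59% of that stretch. Concerning the sequence, the blind forecast that the two bonds would change together along the path has the numbers leaning against it: they put the breaking of C2-C4 ahead, though not by enough on every measure for a firm call.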